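In `C[C:1]1=[C:9](c2ccc(C#N)cc2)[CH2:4][N:3]=[N:7][CH2:6]1>>C[C:1]([C:9](c1ccc(C#N)cc1)=[CH2:4])=[CH2:6].[N:3]#[N:7]`, the bonds to be broken are C4-N3 and C6-N7, and no two atoms that are unconnected on the left are joined on the right. The step drawn here, read from left to right, is a retro-Diels-Alder loss of dinitrogen from a 3,6-dihydropyridazine to a diene.

The molecule on the left is a single six-membered ring of four carbons and two adjacent nitrogens. It holds two double bonds, one between the nitrogens N3 and N7, the other between the carbons C1 and C9. The remaining ring atoms, C4 and C6, are methylene carbons. C4 links N3 to C9, which carries a phenyl ring with a cyano group para to the point of attachment; C6 links N7 to C1, which carries a methyl group. The two breaking bonds therefore differ, as drawn, in what stands on the neighbouring carbon: the substituted phenyl ring on the C4 side, the methyl group on the C6 side.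

The right side holds two separate molecules, and the ring is gone. One is dinitrogen, made of N3 and N7 alone, and there N7-N3 rises to a triple bond. The other is an open-chain diene whose four-carbon backbone runs C4, C9, C1, C6. In it C4-C9 rises to a double bond, C1-C6 rises to a double bond, and C9-C1 drops to a single bond. C4 and C6 are its two terminal methylene ends.

By reaction energy is meant the difference between the separate, relaxed molecules of the two sides; the comparison is of electronic energies in the gas phase; the geometries come from B3LYP-D3(BJ)/def2-SVP and stay the same at both levels. This step's reaction energy reads -32.7 kcal/mol at B3LYP/def2-SVP and -29.0 kcal/mol at B3LYP-D3(BJ)/def2-SVP: a shift of +3.7 kcal/mol. In this class, with 345 steps counted, shifts run from +3.3 kcal/mol to +5.6 kcal/mol in eight cases of ten, with a median of +3.9 kcal/mol; among those counted, this step lies inside that span. For a further step of this class, add 3.9 kcal/mol to its reaction energy at B3LYP/def2-SVP to estimate the one at B3LYP-D3(BJ)/def2-SVP, with a margin of 1.7 kcal/mol, as far as that span reaches from the median; that margin is on the change of level alone. On this step: -32.7 kcal/mol plus 3.9 kcal/mol gives -28.8 kcal/mol; the value computed at B3LYP-D3(BJ)/def2-SVP is -29.0 kcal/mol; 0.2 kcal/mol apart, inside the margin. This step's reaction energy is better taken from ωB97M-V/def2-TZVP, which on the same geometries gives -34.9 kcal/mol.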